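Two bonds have to be made in `COC(=O)[CH:3]=[N+:6]=[N-:2].C/[N:8]=[CH:5]/CC(F)(F)F>>COC(=O)[C@H:3]1[N:6]=[N:2][N:8](C)[C@H:5]1CC(F)(F)F`, C3-C5 and N2-N8, and no atom leaves either molecule. C3-N6 drops to a single bond, and C5-N8 drops to a single bond. N6-N2 is drawn as a double bond on both sides of the arrow. As drawn, from left to right, this step is a 1,3-dipolar cycloaddition of a diazo compound to an imine. In the diazo compound, C3 carries the ester group and one hydrogen, N6 is drawn with a positive formal charge and N2 with a negative one. The imine carbon C5 carries a methylene group that bears the trifluoromethyl group, and the imine nitrogen N8 carries a methyl group. C3 is joined to C5 and N2 to N8, so a ring closes: the product holds a five-membered ring of C3, N6, N2, N8 and C5, with the ester group on C3 and the methyl group on N8. Both formal charges are gone in the product as drawn.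

The saddle point and the minima on both sides of it were optimised at B3LYP-D3(BJ)/def2-SVP in the gas phase, and every other level here is a single point on those geometries. At the saddle point the reacting atoms form a ring of five atoms. The carbonyl group on C3 is s-trans, with its oxygen on the side of its bond to C3 away from the double bond C3-N6. How high does the saddle point stand above the separated molecules at each level? What reaction energy does each level give? And how far does each single point stand from the level of the geometry?

For the energies of this step, barriers are counted from the separated molecules; unless something else is named they are given in electronic energy, in the gas phase, at B3LYP-D3(BJ)/def2-SVP. The calculation assigns the step a 19.8 kcal/mol barrier in electronic energy above the separated molecules at B3LYP-D3(BJ)/def2-SVP in the gas phase. On the optimised structures, a single point yields a 28.7 kcal/mol barrier in electronic energy above the separated molecules at B3LYP/def2-SVP//B3LYP-D3(BJ)/def2-SVP in the gas phase. A further single point returns a 27.0 kcal/mol barrier in electronic energy above the separated molecules at B3LYP/6-31G(d)//B3LYP-D3(BJ)/def2-SVP in the gas phase. The remaining single point supplies a 20.6 kcal/mol barrier in electronic energy above the separated molecules at M06-2X/6-31G(d)//B3LYP-D3(BJ)/def2-SVP in the gas phase.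

Now the energy of the whole step, from the two separated molecules to the ring. The optimised structures give a reaction energy in electronic energy between the separate, relaxed molecules of the two sides at B3LYP-D3(BJ)/def2-SVP in the gas phase that comes to -20.0 kcal/mol. On those geometries, a single point yields a reaction energy in electronic energy between the separate, relaxed molecules of the two sides at B3LYP/def2-SVP//B3LYP-D3(BJ)/def2-SVP in the gas phase that comes to -11.5 kcal/mol. A further single point returns a reaction energy in electronic energy between the separate, relaxed molecules of the two sides at B3LYP/6-31G(d)//B3LYP-D3(BJ)/def2-SVP in the gas phase that comes to -12.6 kcal/mol. The remaining single point supplies a reaction energy in electronic energy between the separate, relaxed molecules of the two sides at M06-2X/6-31G(d)//B3LYP-D3(BJ)/def2-SVP in the gas phase that comes to -25.0 kcal/mol.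

Now the shifts of the barrier against the level of the geometry, in the same order of levels. In electronic energy in the gas phase, the change from B3LYP-D3(BJ)/def2-SVP to B3LYP/def2-SVP//B3LYP-D3(BJ)/def2-SVP raises the barrier, counted from the separated molecules, by 8.9 kcal/mol. Next, in electronic energy in the gas phase, the change from B3LYP-D3(BJ)/def2-SVP to B3LYP/6-31G(d)//B3LYP-D3(BJ)/def2-SVP raises the barrier, counted from the separated molecules, by 7.2 kcal/mol. Finally, in electronic energy in the gas phase, the change from B3LYP-D3(BJ)/def2-SVP to M06-2X/6-31G(d)//B3LYP-D3(BJ)/def2-SVP moves the barrier, counted from the separated molecules, by 0.8 kcal/mol, which counts as about the same.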